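The bonds to be made in `[F:6][C:5][F:3].CC(C)(c1ccc(F)cc1)[C:2]#[CH:1]>>CC(C)(c1ccc(F)cc1)[C:2]1=[CH:1][C@:5]1([F:6])[F:3]` are C5-C1 and C5-C2. The step drawn here, read from left to right, is an addition of a singlet carbene to an alkyne (a cyclopropene forms). One molecule on the left is difluorocarbene, `[F:6][C:5][F:3]`, a small neutral species with a single carbon at its centre. That carbon is C5, and the two atoms bonded to it are F6 and F3, which gives C5 two bonds on the left side of the arrow. The other molecule on the left is the terminal alkyne `[CH:1]#[C:2]C(C)(C)c1ccc(F)cc1`. Its triple bond joins C1 to C2. C1 is the end of the chain and carries one hydrogen. C2 carries a carbon that bears two methyl groups and a para-fluorophenyl ring. On the right side of the arrow there is one molecule, `CC(C)([C:2]1=[CH:1][C:5]1([F:6])[F:3])c1ccc(F)cc1`, which contains all the atoms of both molecules on the left. C1, C2 and C5 make up a three-membered ring in it. C1-C2, drawn triple on the left, is the double bond of that ring. C5 is the ring carbon outside the double bond, and it has four bonds: to C1, C2, F6 and F3. C1 is bonded to C2, C5 and its hydrogen, while C2 is bonded to C1, C5 and the carbon with the two methyl groups. No drawn bond is gone from the right side.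

Each reaction energy is taken between the separate, relaxed molecules of the two sides; the comparison is of electronic energies in the gas phase; the geometries come from B3LYP-D3(BJ)/def2-SVP and stay the same at both levels. This step's reaction energy is -58.5 kcal/mol at B3LYP-D3(BJ)/def2-SVP and -49.9 kcal/mol at B3LYP-D3(BJ)/def2-TZVP, a shift of +8.6 kcal/mol. In this class, with 239 steps counted, the shift has its median at +8.1 kcal/mol; +6.8 kcal/mol to +9.2 kcal/mol holds eight of ten; this step is among those counted and lies inside that span. On a further step of the class, the estimate of the reaction energy at B3LYP-D3(BJ)/def2-TZVP is the value at B3LYP-D3(BJ)/def2-SVP plus 8.1 kcal/mol, with a margin of 1.3 kcal/mol, that span's farthest reach from its median; the margin tells how well the one level can stand in for the other in this class, not how accurate either is. This step by the rule: -58.5 kcal/mol plus 8.1 kcal/mol comes to -50.4 kcal/mol, against -49.9 kcal/mol at B3LYP-D3(BJ)/def2-TZVP, a gap of 0.5 kcal/mol, inside the margin.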